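Let us begin with what the forecaster could see, and what was hidden. On the board stood the two structures, `C1O[CH:4]=[N:8][C@H:2]2C[C@@H]12` going to `C1[O+]=[CH:4][NH:8][C-:2]2C[C@@H]12`, the list of bonds that change, and the question. Every number of the calculation stayed out of view.

We read the drawing ourselves. H2 sits on C2, a carbon shared by the cyclopropane and the six-membered ring. N8 is the direct neighbour of C2 and carries a double bond to C4. In the step, C2-H2 breaks and N8-H2 forms. C4-N8 drops to a single bond, while the ring oxygen takes up the double bond to C4 and with it a formal positive charge. C2 is left with a formal negative charge. The reacting atoms C2, H2 and N8 make a ring of three.

Now the forecast. The forecaster reasoned that handing a hydrogen between two directly bonded atoms should be costly, since the angles would be acute and the overlap in the bridge poor. It reasoned further, mistakenly, that the carbanion on a cyclopropane carbon would find no neighbour to take up its charge; the product is in fact an azomethine ylide, in which the neighbouring iminium-like C4-N8 unit helps to stabilise that charge. The forecaster held that a charge-separated product would be expensive without a surrounding medium. From that it expected a saddle point looking like the product, and it expected the hydrogen to stand closer to nitrogen than to carbon there. The barrier should then be the kind that unassisted shifts of this sort would show.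

So what does the calculation give for the geometry? We start from C2-H2 at 1.09 Å at the reactant end of the path. The saddle point shows N8-H2 at 1.16 Å and C2-H2 at 1.45 Å at the transition state, and the journey of the hydrogen ends with N8-H2 at 1.02 Å at the product end of the path. As for the course of the path, the path runs in one stage.

Before we look at how the electrons sit, a word on definitions: the charges are IAO charges and the bond orders are of Wiberg's kind, in the IAO basis, at B3LYP-D3(BJ)/def2-SVP. The calculation finds a bond order of 0.54 for N8-H2 at the transition state and a bond order of 0.32 for C2-H2. Next to them stands a bond order of 1.54 for C4-N8. As a measure of progress, the two forming and breaking bonds have made 64% of their change in bond order on average.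

The charges are the next thing to ask about. For the carbon the calculation gives a charge of -0.02 e on C2 at the reactant end of the path and then a charge of -0.20 e on C2 at the transition state. For the travelling hydrogen it gives a charge of 0.14 e on H2 at the reactant end of the path and a charge of 0.31 e on H2 at the transition state.

Now we need energies, and one convention for them: unless something else is named, an energy here is an electronic energy at ωB97M-V/def2-TZVP on geometries from B3LYP-D3(BJ)/def2-SVP in the gas phase, and a barrier is counted from the minimum at the reactant end of the path. How high is the saddle point? According to the calculation, the same saddle point gives a barrier in electronic energy above the minimum at the reactant end of the path in the gas phase of 81.6 kcal/mol at B3LYP-D3(BJ)/def2-SVP, 84.5 kcal/mol at M06-2X/def2-TZVP and 85.1 kcal/mol at ωB97M-V/def2-TZVP. For the far end of the path it gives a reaction energy of 53.3 kcal/mol in electronic energy between the minima at the two ends of the path at ωB97M-V/def2-TZVP//B3LYP-D3(BJ)/def2-SVP in the gas phase.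

That leaves the guesses, one at a time. On the height: the blind forecast of 72.0 kcal/mol for the barrier in electronic energy above the minimum at the reactant end of the path at ωB97M-V/def2-TZVP//B3LYP-D3(BJ)/def2-SVP in the gas phase came out 13.1 kcal/mol too low. On the place of the saddle point along the path: the blind forecast that the transition state would be late holds: the saddle point is late. On the new bond to nitrogen: the blind forecast of 1.24 Å for N8-H2 at the transition state came out 0.08 Å too long, which counts as a hit. On the old bond to carbon: the forecast of 1.42 Å for C2-H2 came out 0.03 Å too short, which counts as a hit.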